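In this case the groups at the reacting atoms can be read directly from `O=[C:5](C[CH:9](O)[CH:2]=O)[OH:7]>>O=[C:5]1C[CH:9]1O.O=[CH:2][OH:7]`: a carboxylic acid group at one end of the chain, an aldehyde group at the other, and a hydroxyl-bearing carbon next to the aldehyde. Sorted by what happens to the bonds, this step stands with steps that start from one molecule, from two public data sets, recomputed alike, in which likewise a carbon-carbon bond forms, a carbon-oxygen bond forms, a carbon-carbon bond breaks and a carbon-oxygen bond breaks. In the steps of one class the same bonds change and the same ones share an atom; the members have at most 10 non-hydrogen atoms. In the reactant, C5 is the carboxyl carbon: it bears a doubly bonded oxygen, the acid hydroxyl oxygen O7, and the methylene group that links it to C9. C9 bears a hydroxyl group and one hydrogen, and it stands between that methylene group and C2. C2 is the aldehyde carbon, with its own hydrogen and doubly bonded oxygen. Two bonds break: C9-C2 breaks, which detaches the aldehyde carbon from the chain, and C5-O7 breaks, which detaches the hydroxyl oxygen from the carboxyl carbon. Two bonds form: C9-C5 forms between the two end carbons of the remaining chain, and C2-O7 forms between the aldehyde carbon and that oxygen. At the saddle point, C9, C2, O7 and C5 make up a ring of four atoms. One product, `O=[C:5]1C[CH:9]1O`, is a cyclopropanone with its new ring of three carbons; C5 is now the ring carbonyl carbon, and C9 is the ring carbon bearing the hydroxyl group. The other, `O=[CH:2][OH:7]`, is formic acid, in which C2 now bears O7 as its hydroxyl oxygen. Gas phase, electronic energies, barriers from the minimum at the reactant end of the path; the geometries come from B3LYP-D3(BJ)/def2-SVP. From B3LYP/def2-SVP to B3LYP-D3(BJ)/def2-SVP this step's barrier goes from 99.2 kcal/mol to 99.0 kcal/mol: by -0.2 kcal/mol. The class's own record, 95 steps computed alike: a median move of -0.6 kcal/mol, eight of ten from -1.2 kcal/mol to 0.0 kcal/mol: this step lies inside that span. The barrier at B3LYP-D3(BJ)/def2-SVP of a next step computed alike is estimated by its barrier at B3LYP/def2-SVP with the class's median added, give or take 0.6 kcal/mol: eight of ten or more of the counted steps lay inside. Taken as it is, this step's barrier at B3LYP/def2-SVP misses the one at B3LYP-D3(BJ)/def2-SVP by 0.2 kcal/mol; the sum with the median, 98.6 kcal/mol, is 0.4 kcal/mol off, within the allowance; here the barrier at B3LYP/def2-SVP taken as it is lies nearer than the sum. This step is itself among the 95 steps counted.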